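`C/[C:6]([CH3:8])=[CH:10]/[CH:2]=[CH:7]\[CH:4]=[CH:9]\F`

Two methyl groups sit on C6, and H8 belongs to the one whose carbon is C8. C6 is double-bonded to C10, and at the other end of the chain C9 carries the fluorine. The step as drawn is `C/[C:6]([CH3:8])=[CH:10]/[CH:2]=[CH:7]\[CH:4]=[CH:9]\F>>C[C:6](=[CH2:8])/[CH:10]=[CH:2]\[CH:7]=[CH:4]/[CH2:9]F`.

The step drawn here, read from left to right, is a [1,7]-sigmatropic hydrogen shift.

Read from the drawing, the H8-C8 bond breaks and H8-C9 forms. C8-C6, C10-C2 and C7-C4 each rise to a double bond, while C6-C10, C2-C7 and C4-C9 each drop to a single bond.

The forecaster pictured the chain coiling to bring C8 and C9 together, with H8 bridging them. It reasoned that the two internal double bonds would already have the right geometry. The forecaster assumed that the fluorine on C9 would polarise the transition state and add to the barrier. The forecaster reasoned that both sides would keep three conjugated double bonds. It expected the product to lie above the reactant because the double bond at C6 would lose substitution and the fluorine on C9 would lose its donation into the double bonds.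

What follows is electronic energy at ωB97M-V/def2-TZVP on geometries from B3LYP-D3(BJ)/def2-SVP in the gas phase wherever nothing else is named, with each barrier counted from the reactant at its lowest located minimum. The calculation finds a 32.3 kcal/mol barrier in electronic energy above the reactant at its lowest located minimum at ωB97M-V/def2-TZVP//B3LYP-D3(BJ)/def2-SVP in the gas phase. The blind forecast of 24.0 kcal/mol for the barrier in electronic energy above the reactant at its lowest located minimum at ωB97M-V/def2-TZVP//B3LYP-D3(BJ)/def2-SVP in the gas phase lies 8.3 kcal/mol under the calculated value.

Zero-point energy enters next and yields a 29.8 kcal/mol barrier in electronic energy with zero-point energy above the reactant at its lowest located minimum at ωB97M-V/def2-TZVP//B3LYP-D3(BJ)/def2-SVP in the gas phase. Enthalpy comes after it, with a 28.9 kcal/mol barrier in enthalpy above the reactant at its lowest located minimum at ωB97M-V/def2-TZVP//B3LYP-D3(BJ)/def2-SVP in the gas phase. Free energy stands at a 31.2 kcal/mol barrier in free energy (harmonic, 1 atm) above the reactant at its lowest located minimum at ωB97M-V/def2-TZVP//B3LYP-D3(BJ)/def2-SVP in the gas phase. The molar standard state gives a 31.2 kcal/mol barrier in free energy (harmonic, 1 M) above the reactant at its lowest located minimum at ωB97M-V/def2-TZVP//B3LYP-D3(BJ)/def2-SVP in the gas phase.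

The treatment of low modes after Grimme gives each vibration an entropy between that of a harmonic oscillator and that of a free rotor, closer to the rotor the softer the vibration, while zero-point energy and enthalpy stay harmonic. That treatment yields a 31.0 kcal/mol barrier in free energy (low modes after Grimme, 1 atm) above the reactant at its lowest located minimum at ωB97M-V/def2-TZVP//B3LYP-D3(BJ)/def2-SVP in the gas phase. Its molar counterpart is a 31.0 kcal/mol barrier in free energy (low modes after Grimme, 1 M) above the reactant at its lowest located minimum at ωB97M-V/def2-TZVP//B3LYP-D3(BJ)/def2-SVP in the gas phase.

A second starting point, back in electronic energy, gives a 27.3 kcal/mol barrier in electronic energy above the minimum at the reactant end of the path at ωB97M-V/def2-TZVP//B3LYP-D3(BJ)/def2-SVP in the gas phase.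

The step ends with a reaction energy in electronic energy between the minima at the two ends of the path at ωB97M-V/def2-TZVP//B3LYP-D3(BJ)/def2-SVP in the gas phase that comes to 2.8 kcal/mol. The geometry level shows a reaction energy in electronic energy between the minima at the two ends of the path at B3LYP-D3(BJ)/def2-SVP in the gas phase that comes to 4.9 kcal/mol. The other count gives a reaction energy in electronic energy between the separate, relaxed molecules of the two sides at ωB97M-V/def2-TZVP//B3LYP-D3(BJ)/def2-SVP in the gas phase that comes to 8.0 kcal/mol. The blind forecast of 3.0 kcal/mol for the reaction energy in electronic energy between the separate, relaxed molecules of the two sides at ωB97M-V/def2-TZVP//B3LYP-D3(BJ)/def2-SVP in the gas phase lies 5.0 kcal/mol under the calculated value.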